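How far along its path does the saddle point of this step lie, and how does that compare with the other steps of its class?

Let us begin with the bonds that have to be made and broken, and all of them can be read from the labelled reaction: `C[C:1]1=[CH:5][C@H:3](Br)[O:2]1>>C[C:1](/[CH:5]=[CH:3]/Br)=[O:2]`.

As drawn, from left to right, this step is a four-electron ring opening of a 2H-oxete.

Take the reactant atom by atom. It is a four-membered ring of one oxygen and three carbons. In that ring, O2 is bonded to C1 and to C3, C1 is joined to C5 by a double bond, and C5 is joined to C3 by a single bond. The product is an open chain: a methyl ketone whose carbonyl carbon C1 carries a chain of C5 and C3 that ends in bromine. Reactant and product hold the same atoms: nothing enters and nothing leaves. Both are neutral and carry no formal charges.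

Now go through the bonds one at a time. O2-C3 breaks, and the ring opens there. No new bond forms between atoms that were apart in the reactant. The other three changes are changes of order on bonds already present. O2-C1 rises to a double bond. C5-C3 rises to a double bond. C1-C5 drops to a single bond.

Next, look at what the reacting atoms carry. C1 bears the methyl group, and it keeps that group, which in the product stands on the carbonyl carbon. C5 bears one hydrogen and nothing else beyond its two carbon neighbours. C3 bears the bromine and one hydrogen, and it is the stereocentre of the reactant, drawn with a defined configuration. That stereocentre is gone in the product. O2 bears no substituent: it is the ring oxygen on the left and the carbonyl oxygen on the right. The bromine stays on C3 from one end to the other, and the carbon-bromine bond is absent from the list of bonds that change. In the product, the double bond C5-C3 is drawn with the bromine on C3 and the acetyl group on C5 trans to each other.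

The bond to watch along the path is O2-C3, the one bond that breaks.

Energies are electronic, at B3LYP-D3(BJ)/def2-SVP in the gas phase, counted from the minimum at the reactant end of the path; how far a bond has come means the share made of its change in Wiberg bond order between the path's two ends. The step has a barrier of 20.4 kcal/mol and a reaction energy of -27.3 kcal/mol. The saddle point has O2-C3 at 1.94 Å (bond order 0.52). The 209 steps of its class, computed alike, have a median of 48% for how far the breaking bond has come at the saddle point, and eight of ten lie between 45% and 57%; here it is 47%: this step lies inside that span. These steps split at their median reaction energy, -27.6 kcal/mol: the more downhill half has its saddle points at a median of 48%, the other half at 50%: 2 points apart, the more downhill half the less far along, but step by step the tie is weak (a correlation of +0.23 between reaction energy and progress; under +0.50): in this class the two halves do not part clearly; this step is of the less downhill half. Its class beside two others computed alike, in the order of their median reaction energies; each gives that median and the median of how far the bonds have come at the saddle points: a 1,3-dipolar cycloaddition of a sulfine (a thiocarbonyl oxide) to an alkyne, 405 steps: -57.5 kcal/mol, 30%; this step's class, 209 steps: -27.6 kcal/mol, 48%; a Nazarov cyclisation, 34 steps: -2.8 kcal/mol, 45%. In this step's class the bonds have come within 9 points of the class's median in eight of ten or more of the steps: so much to allow for on a next step of the class. At the more reliable ωB97M-V/def2-TZVP the median reaction energy for the 1,3-dipolar cycloaddition of a sulfine to an alkyne would be about -50 kcal/mol in place of -57.5 kcal/mol.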